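Each partner in `FC(F)[C:7]#[N+:6][S-:9].CCS(=O)(=O)[C:2]#[N:8]>>CCS(=O)(=O)[c:2]1[s:9][n:6][c:7](C(F)F)[n:8]1` carries one group on the carbon of a carbon-nitrogen triple bond. On the left stands `FC(F)[C:7]#[N+:6][S-:9]`: C7 bears a difluoromethyl group, a single carbon with two fluorines and one hydrogen, and C7 is triple-bonded to N6. N6 carries the formal plus charge and is bonded to S9, which carries the formal minus charge and ends the chain with no substituent of its own. Beside it stands the other molecule, `CCS(=O)(=O)[C:2]#[N:8]`, a nitrile: C2 bears an ethylsulfonyl group, joined through the sulfonyl sulfur, and the triple bond runs from C2 to N8. That sulfonyl sulfur holds two oxygens and an ethyl group, and it is a different atom from S9. N8 stands bare at the end of the nitrile.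

The step drawn here, read from left to right, is a 1,3-dipolar cycloaddition of a nitrile sulfide to a nitrile.

The two ends of the nitrile sulfide are C7 and S9, and these are the atoms that meet the nitrile. Two bonds form. C7-N8 joins the carbon bearing the difluoromethyl group to the nitrile nitrogen. S9-C2 joins the end sulfur to the carbon bearing the ethylsulfonyl group. No bond breaks. C7-N6 and N8-C2, each drawn triple on the left, remain as ring bonds on the right, and the sulfur-nitrogen bond between S9 and N6 stays as well. The product, `CCS(=O)(=O)[c:2]1[n:8][c:7](C(F)F)[n:6][s:9]1`, is a five-membered ring of two carbons, two nitrogens and one sulfur. Walking round it from C2, the atoms run S9, N6, C7, N8 and back to C2. The ethylsulfonyl group stays on C2 and the difluoromethyl group stays on C7, with both substituents intact. The formal charges of the nitrile sulfide are gone in the product as drawn. The product holds every atom of the two starting molecules, with nothing split off.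

Counted from the complex of the two partners, the energies are electronic, at B3LYP-D3(BJ)/def2-SVP in the gas phase; how far a bond has come is measured by the share made of its change in Wiberg bond order from end to end of the path. The barrier comes to 4.1 kcal/mol, the reaction energy to -56.5 kcal/mol. The saddle point in numbers: C7-N8 2.31 Å (bond order 0.18) and S9-C2 2.49 Å (bond order 0.28). There the two forming bonds have come 17% of their way on the mean; in its class, 55 steps computed alike, the median is 20% and eight of ten lie between 17% and 22%: this step lies at the lower edge of that span, within a point of its end. Up to a reaction energy of -51.7 kcal/mol, their median, these steps make up the more downhill half, with saddle points at a median of 18%; the other half at 21%: in this class the bonds have come less far at the saddle points of the more downhill steps; this step is of the more downhill half. Beside two other classes computed alike, from the most downhill on, each with its median reaction energy and the median of how far the bonds have come at its saddle points: this step's class, 55 steps: -51.7 kcal/mol, 20%; a 1,3-dipolar cycloaddition of a sulfine (a thiocarbonyl oxide) to an alkene, 450 steps: -32.0 kcal/mol, 37%; a four-electron ring opening of a 1-azetine, 330 steps: -6.0 kcal/mol, 47%. On a next step of this step's class allow for 3 points to either side of the class's median: eight of ten or more of its steps lie within that; less far the more downhill that next step is. At the more reliable ωB97M-V/def2-TZVP the median reaction energy for the 1,3-dipolar cycloaddition of a sulfine to an alkene would be about -28 kcal/mol in place of -32.0 kcal/mol.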